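`CO[B:4](OC)[CH2:2]/[CH:8]=[CH:3]/c1cc(F)cc(F)c1`

Two bonds at boron are the business today, B4-C3 to be made and B4-C2 to be broken, and you can find both in the reaction as drawn: `CO[B:4](OC)[CH2:2]/[CH:8]=[CH:3]/c1cc(F)cc(F)c1>>CO[B:4](OC)[C@@H:3](c1cc(F)cc(F)c1)[CH:8]=[CH2:2]`. Start on the left. B4 carries two methoxy groups and one carbon, C2, and it bears no formal charge. C2 is a methylene end joined to C8, and C8 is joined by a double bond to C3. C3 carries the six-membered aromatic ring, which has a fluorine atom at each of its two meta positions.

Now look at the right side. Where is boron? B4 is bonded to C3, the carbon that carries the ring, and C2 has become the terminal methylene of a vinyl group. C3 now bears four different groups: boron, the ring, C8 and a hydrogen. The product is drawn with that stereocentre defined.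

So what has to change? B4-C3 forms and B4-C2 breaks. C2-C8 rises to a double bond and C8-C3 drops to a single bond. You can read the chain in the sequence C2, C8, C3 on both sides of the arrow, and boron has gone from one end of it to the other.

Does anything else take part? You will find no partner in the equation: one molecule goes in and one comes out, with the same atoms on both sides, so this is an isomerisation. What you need to know now is the height of the pass that boron has to cross. How high is it?

Energies are electronic, at B3LYP-D3(BJ)/def2-SVP; the barrier is counted from the minimum at the reactant end of the path; each number in a solvent rests on single points at the gas-phase geometries and is set against the gas phase; 0.5 kcal/mol or less counts as about the same. For the passage of boron from C2 to C3, the calculation gives a barrier of 42.5 kcal/mol in the gas phase. Notice that the aromatic ring stays on C3 from left to right. With the conductor-like model, acetonitrile lowers the barrier by 1.0 kcal/mol; toluene lowers it by 0.5 kcal/mol: the second counts as about the same as in the gas phase. The two methoxy groups likewise stay on B4 throughout the equation. With SMD, acetonitrile lowers the barrier by 0.3 kcal/mol; toluene raises it by 0.5 kcal/mol: both count as about the same as in the gas phase. C8 keeps its single hydrogen on both sides of the arrow. The two continuum models part most for toluene: SMD gives a barrier 1.0 kcal/mol higher than the conductor-like model. By charge is meant the IAO charge. The labelled atoms are boron B4 and the three chain carbons C2, C8 and C3, where B4-C3 forms, B4-C2 breaks, C2-C8 rises to a double bond and C8-C3 drops to a single bond. At the transition state the labelled atoms bear about as much charge, signs aside, as at the reactant end of the path. Take 100 steps computed alike whose labelled atoms bear about as much charge, signs aside, at the transition state: acetonitrile in the conductor-like model lowers the barrier in 46 of them, leaves it about the same in 36 and raises it in 18; this step is among the 46 with the lower barrier; in SMD acetonitrile leaves this step's barrier about the same.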